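Which groups sit on and next to the reacting atoms? You can read them off the reaction as drawn: `NC(=O)C[N:8]1C[CH2:6]1>>NC(=O)C[NH+:8]1C[CH-:6]1`. This step is classed by the bonds that change in it: a hydrogen-nitrogen bond forms and a carbon-hydrogen bond breaks; the other members are steps that start from one molecule, taken from two public data sets and computed anew, that share this pattern. The sorting looks at the changing bonds and at which of them share an atom, at nothing beyond in the molecule; the members hold up to 9 non-hydrogen atoms.

Start with the reactant, `NC(=O)C[N:8]1C[CH2:6]1`. The molecule holds a three-membered ring of one nitrogen and two carbons, and both of those carbons are methylene groups. What sits on N8? It has three bonds, no hydrogen and no formal charge. Two of its bonds belong to the ring, and the third leads to a side chain: a methylene group that carries a primary amide group. The carbonyl carbon of that amide stands two bonds from N8. And C6? It is a ring carbon, bonded directly to N8 and to the other ring carbon, and it bears two hydrogens, one of them H6. Which bonds change? C6-H6 breaks and N8-H6 forms, so H6 ends on the neighbour of the atom that held it. What is new in the product, `NC(=O)C[NH+:8]1[CH-:6]C1`? N8 now has four bonds, the former H6 among them, and a formal positive charge, while C6 bears one hydrogen and a formal negative charge.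

One level throughout, B3LYP-D3(BJ)/def2-SVP, gas phase, geometries and harmonic frequencies included; in this class one molecule passes through the saddle point; each barrier is taken from the minimum at the reactant end of the path. Zero-point energy is what a molecule's vibrations keep at absolute zero; a barrier takes in its change from starting point to saddle point. This step has an electronic barrier of 70.1 kcal/mol; with zero-point energy it stands at 66.7 kcal/mol: a correction of -3.4 kcal/mol. In the 197 steps counted for this class the median correction is -3.7 kcal/mol, four in five from -4.3 kcal/mol to -3.2 kcal/mol; this step's correction lies inside that range. With only the electronic barrier of a further step in hand: take off 3.7 kcal/mol, keep 0.6 kcal/mol as margin; at least four of five counted steps lay inside. On this step the rule predicts 66.4 kcal/mol, the calculation finds 66.7 kcal/mol, 0.3 kcal/mol away, inside the margin.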